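`C[CH:4](/[CH:3]=[NH+:9]/[CH-:5]O)[CH3:8]`

Start with the groups around the reacting atoms. C3 carries one hydrogen and the branched carbon C4, and C4 holds the methyl carbon C8, a second methyl group and one hydrogen. On the other side of N9, two bonds away from C3, stands C5, which carries a hydroxyl group and one hydrogen. The step as drawn is `C[CH:4](/[CH:3]=[NH+:9]/[CH-:5]O)[CH3:8]>>C/[CH:4]=[CH:3]\[NH:9][CH:5](O)[CH3:8]`. The bonds that change in this step: a carbon-carbon bond forms, a carbon-carbon bond breaks, a carbon-carbon single bond becomes a double bond and a carbon-nitrogen double bond becomes a single bond; the members of its class, steps that start from one molecule, drawn from a public data set and recomputed here, share this pattern. For the class it counts which bonds change and which of them share an atom, nothing else in the molecule; no member has more than 9 non-hydrogen atoms.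

The reactant is a single open-chain molecule with two formal charges on neighbouring atoms: N9 is positive, bears one hydrogen and has its double bond to C3, and C5 is negative. The reacting atoms form the chain C4, C3, N9, C5, and C8 starts on one end of that chain and finishes on the other. The C8-C4 bond breaks, the C5-C8 bond forms in the same step, and C3-C4 rises to a double bond. The product is neutral, with no formal charges. New in it are the C5-C8 bond, which leaves C5 bearing a methyl group, the hydroxyl group and one hydrogen, and the double bond between C3 and C4, drawn cis, with N9 on C3 and the remaining methyl group on C4.

The two barriers told here count from the minimum at the reactant end of the path; in this class one molecule passes through the saddle point; all at B3LYP-D3(BJ)/def2-SVP in the gas phase, the geometries and harmonic frequencies too. A barrier with zero-point energy is the electronic barrier plus the change in the energy that vibrations retain at absolute zero. In electronic energy the barrier is 55.9 kcal/mol, with zero-point energy 53.6 kcal/mol: this step's correction comes to -2.3 kcal/mol. 35 steps of the class are counted: their median correction is -2.0 kcal/mol, and four of five run from -2.3 kcal/mol to -0.6 kcal/mol; this step's correction lies at the lower end of that range. On a further step of the class take 2.0 kcal/mol off the electronic barrier and keep a margin of 1.4 kcal/mol: that held in at least four of five counted steps. What the median correction gives here, 53.9 kcal/mol, misses the computed 53.6 kcal/mol by 0.3 kcal/mol: inside the margin.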